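Cyanomethyl member: `[BH3-:9][NH3+:3].N#CC[N:6]=[CH2:1]>>[BH2:9][NH2:3].N#CC[NH:6][CH3:1]`

Propyl member: `[BH3-:9][NH3+:3].CCC[N:6]=[CH2:1]>>[BH2:9][NH2:3].CCC[NH:6][CH3:1]`

Taken from left to right as drawn, each of the two reactions is a transfer of two hydrogens from an amine borane to an imine.

Shared by both members: the amine borane `[BH3-:9][NH3+:3]` stands on the left-hand side and `[BH2:9][NH2:3]` on the right-hand side. The other molecule on the left is an imine with C1 double-bonded to N6: `N#CC[N:6]=[CH2:1]` in the cyanomethyl member, `CCC[N:6]=[CH2:1]` in the propyl member. Its partner on the right is `N#CC[NH:6][CH3:1]` in the cyanomethyl member and `CCC[NH:6][CH3:1]` in the propyl member. The right-hand side has two bonds that the left-hand side lacks: H3-N6 and H9-C1. Two bonds are gone: H3-N3 and B9-H9. C1-N6 drops to a single bond. The one changed group is the group on N6, cyanomethyl in one member and propyl in the other. On both sides it sits directly on N6, an atom whose bonds change. In the cyanomethyl member, the cyano group hangs on the methylene carbon bonded to N6; in the propyl member, that methylene carbon carries a chain of two further carbons.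

Lower means further towards the negative; at 1.0 kcal/mol or less apart, two reaction energies are too close to call; both reaction energies are defined alike: the difference between the separate, relaxed molecules of the two sides, with the left-hand side subtracted; only the medium changes; the reaction energies stay electronic and at B3LYP-D3(BJ)/def2-SVP; the structures of reactants and products were optimised once, in the gas phase, and both media use them.

Taken in the gas phase, the reaction energy is -35.3 kcal/mol in the cyanomethyl member's case and -30.9 kcal/mol in the propyl member's; the difference comes to 4.4 kcal/mol, and the lower value belongs to the cyanomethyl member.

The cyanomethyl member's reaction energy in a conductor-like polarizable continuum model of toluene amounts to -29.0 kcal/mol, the propyl member's to -24.6 kcal/mol, so that the cyanomethyl member lies 4.4 kcal/mol lower.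

The difference, the propyl member's reaction energy less the cyanomethyl member's, is what a formal exchange would cost or give: the propyl member's reaction forwards together with the cyanomethyl member's backwards.

On going from the gas phase to the conductor-like model of toluene the reaction energy of the cyanomethyl member shifts by +6.3 kcal/mol, the one of the propyl member by +6.3 kcal/mol; the difference is +4.4 kcal/mol both times: unchanged to the tenth.

For this class the count runs over 152 pairs, which draw on 126 reactions: one reaction energy shifts by 6.0 kcal/mol and a pair's difference by 0.3 kcal/mol (median sizes); in eight pairs out of ten the difference changes by 0.6 kcal/mol at most; for the 96 pairs that can be ranked in the gas phase, the ranking in the conductor-like model of toluene is the same in 94, reversed in none and too close to call in 2; this pair was itself counted for the class.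

For one more pair from the class, the difference in the gas phase serves as the estimate in the conductor-like model of toluene, to within 0.6 kcal/mol eight times out of ten; in 94 of the 96 ranked pairs the lower member stays the same; a difference changes by 0.3 kcal/mol in the median, a reaction energy on its own shifts by 6.0 kcal/mol: at least twice as much; whether the continuum model is right in itself, these counts do not say.

In this pair the difference is the same to the tenth at both settings, within the rule's 0.6 kcal/mol; the ranking is the same both times: the cyanomethyl member lies lower in the gas phase and in the conductor-like model of toluene.

How often such an estimate holds was counted on some computed cases of the class; for further cases it may hold less often.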